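`C[C@@H:2]1[CH:9]=[C:8](C(F)(F)F)[CH2:3][C:6]1=[O:4]>>C/[CH:2]=[CH:9]/[C:8](C(F)(F)F)=[CH2:3].[C-:6]#[O+:4]`

`C[C@@H:2]1[CH:9]=[C:8](Cl)[CH2:3][C:6]1=[O:4]>>C/[CH:2]=[CH:9]/[C:8](Cl)=[CH2:3].[C-:6]#[O+:4]`

As drawn, from left to right, either reaction is a cheletropic loss of carbon monoxide from a cyclic ketone to a diene.

In both the trifluoromethyl member and the chloro member, the reactant is a five-membered cyclic ketone with one carbon-carbon double bond in its ring. Going round the ring, C6 is the carbonyl carbon, double-bonded to O4; it is joined on one side to C2, which carries a methyl group and one hydrogen, and on the other to the methylene carbon C3. C3 is bonded to C8, and C8 is double-bonded to C9, which closes the ring at C2. Two bonds break, C2-C6 and C3-C6, both at the carbonyl carbon, and no bond forms between atoms that were apart. C2-C9 and C8-C3 rise to double bonds, C9-C8 drops to a single bond, and C6-O4 rises to a triple bond. The one group that is changed stands on C8: the trifluoromethyl member has a trifluoromethyl group there, the chloro member a chloro group. C8 neither gains nor loses a bonded neighbour; it is next to C3, which loses its bond to C6. The products are carbon monoxide, from C6 and O4, and an open-chain diene with the methyl group on C2, the changed group on C8, and C3 as its methylene end.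

The barriers are given at B3LYP-D3(BJ)/def2-SVP, in the gas phase, all of them; which barrier is the lower is said only for gaps over 1.0 kcal/mol; a barrier means, for both members, the height above the reactant at its lowest located minimum; each structure is optimised at B3LYP-D3(BJ)/def2-SVP, and the harmonic frequencies are computed on it at the same level; a free energy here means 298.15 K and an ideal gas at 1 atm for every molecule. The barriers in electronic energy are 51.5 kcal/mol for the trifluoromethyl member and 51.6 kcal/mol for the chloro member: the two lie 0.1 kcal/mol apart, too close to call. In free energy the barrier is 46.9 kcal/mol for the trifluoromethyl member and 48.3 kcal/mol for the chloro member: the trifluoromethyl member has the lower barrier, by 1.4 kcal/mol. With the change of the kind of energy the trifluoromethyl member's barrier moves by -4.6 kcal/mol and the chloro member's by -3.3 kcal/mol; with its sign, as the chloro member's barrier less the trifluoromethyl member's, the gap reads +0.1 kcal/mol and then +1.4 kcal/mol: a move of 1.3 kcal/mol. Among 320 counted pairs that 264 reactions of the class form, the median size of a barrier's move is 3.0 kcal/mol, that of a gap's move 0.3 kcal/mol; 0.8 kcal/mol or less is the move of eight gaps in ten; of the 131 pairs whose gap is called in electronic energy, the order in free energy is the same in 111, the reverse in none and too close to call in 20; the count takes in this pair too. As for a further pair of this class, carry the gap over from electronic energy to free energy unchanged and allow 0.8 kcal/mol, which covers eight cases of ten; a barrier by itself moves by 3.0 kcal/mol in the median, at least twice as far as a gap (0.3 kcal/mol); these numbers are on the change of the kind of energy alone, not on how true the harmonic treatment is. Here the gap moves by 1.3 kcal/mol, which is beyond the allowance of 0.8 kcal/mol; the order of the two is too close to call in electronic energy and called in free energy, with the trifluoromethyl member the lower.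

How often such an estimate holds was counted on some computed cases of the class; for further cases it may hold less often.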